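Bonds to sort out in `c1cccc(c1OC(F)(F)F)Oc1n(nc(C)c1/C=N\OCc1n(C)nc(CC)[c:2]1[Cl:8])C.[O-:9][c:1]1ccccc1>>O(Cc1[c:2](c(CC)nn1C)[O:9][c:1]1ccccc1)/N=C\c1c(Oc2c(OC(F)(F)F)cccc2)n(C)nc1C.[Cl-:8]`: C2-O9 forms, C2-Cl8 breaks. That is one bond made and one bond lost on the drawing, both at C2.

As drawn, the step is an attack of an anionic nucleophile at a halogen-bearing aromatic carbon.

Now, what is attached around the reacting atoms? C2 is a ring carbon of the substrate and carries Cl8. Its two ring neighbours are carbons: one bears an ethyl group, the other a methylene that links to the side chain running through oxygen and nitrogen to a second ring. The substrate's own ring has five atoms, two of them adjacent nitrogens, and the nitrogen beside the chain-bearing carbon carries a methyl group. O9 is the phenoxide's oxygen, bonded to C1 of the benzene ring. On the left the formal negative charge is on O9, on the right on Cl8; the substrate is neutral as drawn.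

Open questions for me: how close are C2 and O9 in the transition structure, and how long is C2-Cl8 there?

In the reactant the substrate has C2-Cl8 of length 1.72 Å at the reactant end of the path. The saddle point shows lengths of 1.71 Å for C2-O9 and 1.88 Å for C2-Cl8 at the transition state. The product has C2-O9 measuring 1.37 Å at the end of the path.

A note for the next numbers: GFN2-xTB provided the Wiberg bond orders and the charges. What do C2-O9 and C2-Cl8 look like as bonds at the transition state? The saddle point has a bond order of 0.54 for C2-O9 in the transition state and a bond order of 0.75 for C2-Cl8.

C1-O9 is drawn single on both sides of the equation. Does the computed structure say anything different? The transition state has a bond order of 1.18 for C1-O9.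

Which partner gives electrons? The phenoxide has given up charge at the saddle point, and the substrate has taken up charge at the transition state.

How high is this step? Energies from here on: the zero is the isolated molecules, with gas-phase free energy (low modes after Grimme, at 298 K and 1 atm), except where stated. Energies and geometries stem from a neural network potential, OrbMol v2. The calculation gives the step a 33.5 kcal/mol barrier. The barrier belongs to one starting conformer.

Where does the step finish? Computed, it comes out with a reaction energy that comes to -13.8 kcal/mol between the separate, relaxed molecules of both sides. The potential approximates ωB97M-V with def2-TZVPD. The energy of the saddle point was lowered by three tenths of a kcal/mol, to agree with DFT on similar steps.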